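I start with the drawing: `Clc1cccc([N:8]=[N+:5]=[N-:9])c1.CO/[CH:1]=[CH:6]/C=O>>CO[C@@H:1]1[N:9]=[N:5][N:8](c2cccc(Cl)c2)[C@H:6]1C=O`. I look at the reacting atoms. C1 carries a methoxy group. C6 carries the aldehyde group. C1 and C6 share the double bond. N8 carries the aryl ring, and that ring bears a chlorine. N5 is the middle nitrogen of the azide. N9 is its terminal nitrogen.

Now the bonds. Two bonds form: N8-C6 and N9-C1. C6-C1 drops to a single bond. N8-N5 drops to a single bond. The atoms C1, N9, N5, N8 and C6 close a ring of five atoms.

The step drawn here, read from left to right, is a 1,3-dipolar cycloaddition of an azide to an alkene.

What height should I picture? The forecaster reasoned that the methoxy group and the aldehyde group would push and pull on the double bond. It thought that this activation should bring the barrier down. For the overall energy, the forecaster argued that two new single bonds in place of two pi bonds should pay strongly. It reasoned that lost conjugation among the methoxy group, the alkene and the aldehyde would temper that gain.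

Time to fix the convention. The level is ωB97M-V/def2-TZVP//B3LYP-D3(BJ)/def2-SVP in the gas phase, the energies are given in electronic energy and a barrier is counted from the separated molecules, unless something else is named. For the saddle point, the calculation finds a 24.6 kcal/mol barrier at ωB97M-V/def2-TZVP//B3LYP-D3(BJ)/def2-SVP in the gas phase, in electronic energy, above the separated molecules. The blind forecast of 19.0 kcal/mol for the barrier in electronic energy above the separated molecules at ωB97M-V/def2-TZVP//B3LYP-D3(BJ)/def2-SVP in the gas phase proved 5.6 kcal/mol too low.

I now walk through the kinds of energy. Zero-point energy is my next stop. I write down a 25.0 kcal/mol barrier at ωB97M-V/def2-TZVP//B3LYP-D3(BJ)/def2-SVP in the gas phase, in electronic energy with zero-point energy, above the separated molecules. The enthalpy of activation is the heat content of the saddle point minus that of the starting molecules, with vibrational energy and the pressure-volume term included. I note a 24.7 kcal/mol barrier at ωB97M-V/def2-TZVP//B3LYP-D3(BJ)/def2-SVP in the gas phase, in enthalpy, above the separated molecules.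

Next I have a 37.7 kcal/mol barrier at ωB97M-V/def2-TZVP//B3LYP-D3(BJ)/def2-SVP in the gas phase, in free energy (harmonic, 1 atm), above the separated molecules. Then I treat the low modes differently. That gives a 38.8 kcal/mol barrier at ωB97M-V/def2-TZVP//B3LYP-D3(BJ)/def2-SVP in the gas phase, in free energy (low modes after Grimme, 1 atm), above the separated molecules. Now I switch the standard state. I get a 35.8 kcal/mol barrier at ωB97M-V/def2-TZVP//B3LYP-D3(BJ)/def2-SVP in the gas phase, in free energy (harmonic, 1 M), above the separated molecules. With both treatments in place, I arrive at a 36.9 kcal/mol barrier at ωB97M-V/def2-TZVP//B3LYP-D3(BJ)/def2-SVP in the gas phase, in free energy (low modes after Grimme, 1 M), above the separated molecules.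

Next question: where does the count begin? The two partners can sit together as a complex. I restart from there and write a 28.1 kcal/mol barrier at ωB97M-V/def2-TZVP//B3LYP-D3(BJ)/def2-SVP in the gas phase, in electronic energy, above the complex of the two partners. The free-energy count from that complex comes to a 31.6 kcal/mol barrier at ωB97M-V/def2-TZVP//B3LYP-D3(BJ)/def2-SVP in the gas phase, in free energy (harmonic, 1 atm), above the complex of the two partners. How far apart do the two zeros lie? Counted from the complex of the two partners the barrier in electronic energy at B3LYP-D3(BJ)/def2-SVP in the gas phase is 5.5 kcal/mol higher than counted from the separated molecules. Keep basis-set superposition in mind: with a double-zeta basis, partners that sit close use each other's basis functions, so the complex and the saddle point both come out a few kcal/mol too low relative to the separated molecules.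

Last, I go to where the step leads. The path closes with a reaction energy of -18.1 kcal/mol at ωB97M-V/def2-TZVP//B3LYP-D3(BJ)/def2-SVP in the gas phase, in electronic energy, between the minima at the two ends of the path. I also note a reaction energy of -11.4 kcal/mol at B3LYP-D3(BJ)/def2-SVP in the gas phase, in electronic energy, between the minima at the two ends of the path. I finish on a reaction energy of -21.6 kcal/mol at ωB97M-V/def2-TZVP//B3LYP-D3(BJ)/def2-SVP in the gas phase, in electronic energy, between the separate, relaxed molecules of the two sides. The blind forecast of -26.0 kcal/mol for the reaction energy in electronic energy between the separate, relaxed molecules of the two sides at ωB97M-V/def2-TZVP//B3LYP-D3(BJ)/def2-SVP in the gas phase proved 4.4 kcal/mol too low.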